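Which bonds have to be made, and which have to lose their double-bond character, in `O=[C:3]=[CH:5]Cl.CCOC[CH:9]=[O:6]>>CCOC[C@@H:9]1[C@@H:5](Cl)[C:3](=O)[O:6]1`? C5-C9 forms and C3-O6 forms. C5-C3 drops to a single bond, and C9-O6 drops to a single bond. On the product side, C3, C5, C9 and O6 make up a ring of four atoms; the chlorine stays on C5, the ethoxymethyl group stays on C9, and C3 keeps its outer carbonyl oxygen. As drawn, from left to right, this step is a [2+2] cycloaddition of a ketene with a carbonyl compound to a beta-lactone.

A careful reader stops here and asks what stands behind any number for this step. Where does the structure of the saddle point come from? It was located at B3LYP-D3(BJ)/def2-SVP, and the minima on both sides were optimised at that level too. The levels M06-2X/6-311+G(d,p) and ωB97M-V/def2-TZVP enter as single points on those geometries. That leaves three things open. What does leaving the geometry's own level do to the barrier? How high is the barrier at each of the three levels? And what becomes of the reaction energy from one level to the next? Unless something else is named, an energy here is an electronic energy at B3LYP-D3(BJ)/def2-SVP in the gas phase, and a barrier is counted from the separated molecules.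

Start with the shifts, on these same structures. Taking the single points in turn, going from B3LYP-D3(BJ)/def2-SVP to M06-2X/6-311+G(d,p)//B3LYP-D3(BJ)/def2-SVP, in electronic energy in the gas phase, raises the barrier, counted from the separated molecules, by 5.3 kcal/mol. The other single point brings its own answer: going from B3LYP-D3(BJ)/def2-SVP to ωB97M-V/def2-TZVP//B3LYP-D3(BJ)/def2-SVP, in electronic energy in the gas phase, raises the barrier, counted from the separated molecules, by 4.8 kcal/mol.

With both shifts stated, what are the barriers themselves, level by level? Keeping the structures of the saddle point and of the minima on both sides as B3LYP-D3(BJ)/def2-SVP gave them, the barrier in electronic energy above the separated molecules in the gas phase is 12.2 kcal/mol at B3LYP-D3(BJ)/def2-SVP, 17.6 kcal/mol at M06-2X/6-311+G(d,p) and 17.0 kcal/mol at ωB97M-V/def2-TZVP.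

One question remains open: where does the product side stand once the ring of four atoms is closed? The calculation arrives at a reaction energy in electronic energy between the separate, relaxed molecules of the two sides at B3LYP-D3(BJ)/def2-SVP in the gas phase that comes to -39.6 kcal/mol. Next comes a reaction energy in electronic energy between the separate, relaxed molecules of the two sides at M06-2X/6-311+G(d,p)//B3LYP-D3(BJ)/def2-SVP in the gas phase that comes to -39.3 kcal/mol. Then comes a reaction energy in electronic energy between the separate, relaxed molecules of the two sides at ωB97M-V/def2-TZVP//B3LYP-D3(BJ)/def2-SVP in the gas phase that comes to -39.4 kcal/mol.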